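`C=C/[CH:9]=[CH:1]\[CH:5]=[CH:7]/[CH2:8]c1ccoc1>>C=C[CH2:9]/[CH:1]=[CH:5]\[CH:7]=[CH:8]\c1ccoc1`

`C=C/[CH:9]=[CH:1]\[CH:5]=[CH:7]/[CH2:8]COC(C)=O>>C=C[CH2:9]/[CH:1]=[CH:5]\[CH:7]=[CH:8]\COC(C)=O`

The two reactions drawn here belong to one class: read from left to right, each is a [1,5]-sigmatropic hydrogen shift.

The single change between the two structures is the group on C8: a furan ring in the 3-furyl member, and a methylene carbon bearing the oxygen of an acetate ester in the acetoxymethyl member. The furan is a five-membered ring of four carbons and one oxygen, joined to the chain through a ring carbon with two carbon neighbours. Each reactant is otherwise the same conjugated triene: a terminal vinyl unit on C9, the double bonds C1-C9 and C7-C5 linked by the single bond C5-C1, and beyond C7 the saturated carbon C8, which bears H8. In both reactions H8-C9 forms and H8-C8 breaks. C8-C7 rises to a double bond and C5-C1 rises to a double bond; C7-C5 drops to a single bond and C1-C9 drops to a single bond. The varied group stands directly on one of the reacting atoms: C8 is the atom that loses H8. In the acetoxymethyl member the methylene carbon stands between C8 and the ester oxygen. In each product C9 is a saturated carbon bearing the former H8 and the vinyl unit, C1 to C8 make up a conjugated diene, and the varied group stands on its end, C8.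

A gap is called only where it is larger than 1.0 kcal/mol; the geometries come from B3LYP-D3(BJ)/def2-SVP for both levels; both members' barriers are counted from the reactant at its lowest located minimum; the barriers are given in electronic energy, in the gas phase. The barriers at B3LYP-D3(BJ)/def2-SVP are 36.4 kcal/mol for the 3-furyl member and 40.9 kcal/mol for the acetoxymethyl member, a gap of 4.5 kcal/mol with the 3-furyl member as the lower. At ωB97M-V/def2-TZVP, the 3-furyl member has a barrier of 39.6 kcal/mol and the acetoxymethyl member one of 42.8 kcal/mol; the 3-furyl member's is the lower by 3.2 kcal/mol. Between B3LYP-D3(BJ)/def2-SVP and ωB97M-V/def2-TZVP the two barriers move by +3.2 kcal/mol (the 3-furyl member) and +1.9 kcal/mol (the acetoxymethyl member); the gap between the two, counted as the acetoxymethyl member's barrier less the 3-furyl member's, changes from +4.5 kcal/mol to +3.2 kcal/mol, by 1.3 kcal/mol. Taking the counted pairs of the class together, 243 pairs of 139 reactions, a barrier's move has a median size of 2.5 kcal/mol, a gap's move one of 0.6 kcal/mol, and eight of ten gaps move by no more than 1.0 kcal/mol; 113 of the pairs have a gap that is called at B3LYP-D3(BJ)/def2-SVP: at ωB97M-V/def2-TZVP the order is kept in 89 of these, turned round in none and too close to call in 24; this pair is one of those counted. As for a further pair of this class, what the gap is at B3LYP-D3(BJ)/def2-SVP serves as the estimate at ωB97M-V/def2-TZVP, and eight of ten stay within 1.0 kcal/mol of that; a single barrier is another matter: its median move, 2.5 kcal/mol, is at least twice the gap's, 0.6 kcal/mol; none of these numbers says how accurate either level is. The gap of this pair moves by 1.3 kcal/mol, which lies beyond the 1.0 kcal/mol that covers eight cases of ten; and the order stands: the lower barrier is the 3-furyl member's at B3LYP-D3(BJ)/def2-SVP and at ωB97M-V/def2-TZVP.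

How often such an estimate holds was counted on some computed cases of the class; for further cases it may hold less often.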